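Look at the drawing with me: `CC(=O)c1cc(C)c[n:4]c1.C[C:5](=[O:6])[O:9][OH:8]>>CC(=O)c1cc(C)c[n+:4]([O-:8])c1.C[C:5]([OH:6])=[O:9]`. What sits next to N4? Two ring carbons, each carrying only a hydrogen; the acetyl group and the methyl group stand on the ring atoms beyond those two. And on the other molecule? O8 carries H8 and is joined to O9, O9 is joined to C5, and C5 holds a methyl group and, by a double bond, O6.

As drawn, from left to right, this step is an oxidation of a pyridine at nitrogen to its N-oxide by a peracid.

Which bonds must change? N4-O8 forms and H8-O6 forms, while O8-H8 breaks and O8-O9 breaks. As drawn, C5-O6 then drops to a single bond and O9-C5 rises to a double bond. On the product side you see a positive formal charge on N4 and a negative one on O8.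

The saddle point of this step and the minima on both sides were optimised at B3LYP-D3(BJ)/def2-SVP, in the gas phase. Every other level is a single point on those geometries. So you have two questions: what does each change of level do to the barrier, and how high is the barrier at each level? You need the convention for the energies now. Unless something else is named, barriers are counted from the separated molecules and given in electronic energy, in the gas phase, at B3LYP-D3(BJ)/def2-SVP.

What does the first single point do to the barrier? From B3LYP-D3(BJ)/def2-SVP to B3LYP/6-31G(d)//B3LYP-D3(BJ)/def2-SVP the barrier, counted from the separated molecules, rises by 2.8 kcal/mol; both barriers are in electronic energy in the gas phase. And the dispersion term? At B3LYP-D3(BJ)/def2-SVP, in electronic energy, the D3(BJ) dispersion term lowers the barrier, counted from the separated molecules, by 2.8 kcal/mol. And the last single point? From B3LYP-D3(BJ)/def2-SVP to M06-2X/def2-TZVP//B3LYP-D3(BJ)/def2-SVP the barrier, counted from the separated molecules, rises by 14.1 kcal/mol; both barriers are in electronic energy in the gas phase.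

How high, then, is the barrier at each level? The starting point of these shifts is a 12.7 kcal/mol barrier above the separated molecules, in electronic energy at B3LYP-D3(BJ)/def2-SVP in the gas phase. The first single point has a 15.5 kcal/mol barrier above the separated molecules, in electronic energy at B3LYP/6-31G(d)//B3LYP-D3(BJ)/def2-SVP in the gas phase. Next in the row stands a 15.5 kcal/mol barrier above the separated molecules, in electronic energy at B3LYP/def2-SVP//B3LYP-D3(BJ)/def2-SVP in the gas phase. The last single point carries a 26.8 kcal/mol barrier above the separated molecules, in electronic energy at M06-2X/def2-TZVP//B3LYP-D3(BJ)/def2-SVP in the gas phase.

Now the two ends of the reaction. What separates them? For the level of the geometries, the calculation has a reaction energy that comes to -24.9 kcal/mol between the separate, relaxed molecules of the two sides, in electronic energy at B3LYP-D3(BJ)/def2-SVP in the gas phase. The first single point has a reaction energy that comes to -21.3 kcal/mol between the separate, relaxed molecules of the two sides, in electronic energy at B3LYP/6-31G(d)//B3LYP-D3(BJ)/def2-SVP in the gas phase. Next in the row stands a reaction energy that comes to -24.5 kcal/mol between the separate, relaxed molecules of the two sides, in electronic energy at B3LYP/def2-SVP//B3LYP-D3(BJ)/def2-SVP in the gas phase. The last single point carries a reaction energy that comes to -22.9 kcal/mol between the separate, relaxed molecules of the two sides, in electronic energy at M06-2X/def2-TZVP//B3LYP-D3(BJ)/def2-SVP in the gas phase.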